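`Fc1c(F)c(F)c([C:7]#[C:1][CH2:8][O:4][S:6]c2ccccc2)c(F)c1F`

Reading the drawing before anything else. C7 carries a pentafluorophenyl ring and is triply bonded to C1. C1 is joined to the methylene carbon C8, C8 to O4, O4 to S6, and S6 carries a phenyl ring. The chain therefore runs C7, C1, C8, O4, S6, with an aryl ring at each end of it. The reaction, left to right: `Fc1c(F)c(F)c([C:7]#[C:1][CH2:8][O:4][S:6]c2ccccc2)c(F)c1F>>Fc1c(F)c(F)c([C:7](=[C:1]=[CH2:8])[S@@:6](c2ccccc2)=[O:4])c(F)c1F`. As drawn, from left to right, this step is a [2,3]-sigmatropic rearrangement of a propargylic sulfenate to an allenyl sulfoxide.

Now what the two sides demand, going by the drawing alone. C7-S6 forms and C8-O4 breaks. C1-C8 rises to a double bond, and O4-S6 rises to a double bond. C7-C1 is triple on the left and double on the right. On the right C1 stands between two double bonds, one to C7 and one to C8, and C8 is a terminal methylene. C7 bears both the pentafluorophenyl ring and S6 there. S6 has two neighbours on the left, O4 and the phenyl ring, and three on the right, with C7 added. O4 sits between C8 and S6 on the left and hangs on S6 alone on the right. S6 is also drawn as a stereocentre on the right. At the transition state the reacting atoms form a ring of five atoms, C7 through S6. Along the path the bonds change in one stage.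

Conventions for the numbers in these notes: unless the sentence names something else, read every energy as electronic energy at B3LYP-D3(BJ)/def2-SVP in the gas phase and every barrier as measured from the minimum at the reactant end of the path. Also, by bond order is meant the Wiberg bond order in the IAO basis.

Two bonds to watch on the path are C7-S6 and C8-O4: the point at 24% of the stretch of the path in which the bonds change has an electronic energy at B3LYP-D3(BJ)/def2-SVP in the gas phase of 20.1 kcal/mol above the minimum at the reactant end of the path, with 2.58 Å for C7-S6 (bond order 0.15), 1.68 Å for C8-O4 (0.71).

Where does the transition state lie? The transition state lies at 41% of the stretch of the path in which the bonds change.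

How high does it stand? The calculation finds a barrier that comes to 24.3 kcal/mol in electronic energy above the minimum at the reactant end of the path at B3LYP-D3(BJ)/def2-SVP in the gas phase. Beside it goes a barrier that comes to 26.2 kcal/mol in electronic energy above the minimum at the reactant end of the path at ωB97M-V/def2-TZVP//B3LYP-D3(BJ)/def2-SVP in the gas phase.

And going by the bond orders, is this transition state early, central or late? Early or late is judged here by the bond orders: on average the two forming and breaking bonds have come 52% of their way at the transition state (early under 40%, late over 60%), which makes it central; the place on the way, in per cent of the stretch, is a second measure.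

Then C7-S6 and C8-O4 once more: the point at 75% of the stretch of the path in which the bonds change has an electronic energy at B3LYP-D3(BJ)/def2-SVP in the gas phase of 18.2 kcal/mol above the minimum at the reactant end of the path, with 2.05 Å for C7-S6 (bond order 0.60), 2.61 Å for C8-O4 (0.08). The point at 75% of that stretch is not the path's end: its energy stands 6.1 kcal/mol above the minimum at the product end of the path. The whole step carries a reaction energy of 12.1 kcal/mol in electronic energy between the minima at the two ends of the path at B3LYP-D3(BJ)/def2-SVP in the gas phase. Oxidised sulfur needs a larger basis than def2-SVP. On the same geometries the more reliable ωB97M-V/def2-TZVP gives this step a reaction energy of +2.4 kcal/mol. By experiment this kind of rearrangement runs downhill, even where a calculation makes it uphill: in solution, propargylic sulfenates as a rule turn wholly into the allenyl sulfoxides.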